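Bonds to be made and broken, read off the reaction as drawn, `C[CH:7](C)[NH:5]C#N>>C[C:7](C)=[N:5]C#N.[H][H]`: H5-H7 forms, C7-H7 and N5-H5 break, and C7-N5 rises to a double bond. The steps of its class are taken from two public data sets and computed anew: those in which the same pattern of bonds between the same elements forms, breaks and changes in order.

What is the starting molecule? It is isopropylcyanamide, one neutral molecule with no formal charge on any atom. N5 carries three substituents: the isopropyl carbon C7, a cyano group and the hydrogen H5. C7 carries four: N5, the hydrogen H7 and two methyl groups.

Where do the two departing hydrogens stand? They stand on neighbouring atoms, H7 on C7 and H5 on N5, and C7-N5 is the bond that joins those two atoms. Each of the two atoms carries exactly one hydrogen as drawn. The six hydrogens of the methyl groups are bonded to other carbons and stay there.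

Which atoms take part in the change? There are four: C7, N5, H5 and H7. At the saddle point these reacting atoms form a ring of four atoms. The two methyl groups and the cyano group lie outside that ring, and the cyano group is drawn alike on both sides of the reaction.

What comes out? One molecule gives two. H5 and H7 leave as a molecule of dihydrogen through the new bond H5-H7. The other product is the imine of acetone with a cyano group on its nitrogen: C7 now bears two methyl groups and a double bond to N5, and N5 bears the cyano group and no hydrogen.

Electronic energies in the gas phase, barriers from the minimum at the reactant end of the path; both levels on geometries from B3LYP-D3(BJ)/def2-SVP. 91.9 kcal/mol at B3LYP/def2-SVP, 91.1 kcal/mol at B3LYP-D3(BJ)/def2-SVP: this step's barrier moves by -0.8 kcal/mol between the two. The class's own record, 52 steps computed alike: a median move of -0.4 kcal/mol, eight of ten from -0.8 kcal/mol to -0.1 kcal/mol: this step lies at the lower edge of that span. The class's median move, -0.4 kcal/mol, is small: what counts on a next step of this class computed alike is the allowance: the barrier at B3LYP/def2-SVP with the median added came within 0.4 kcal/mol of the barrier at B3LYP-D3(BJ)/def2-SVP in eight of ten or more of these steps. For this step the sum is 91.5 kcal/mol and the barrier at B3LYP-D3(BJ)/def2-SVP 91.1 kcal/mol: 0.4 kcal/mol apart, within the allowance; with nothing added the two barriers lie 0.8 kcal/mol apart; this step is itself among the 52 steps counted.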